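`C1CC1[N+:5](=[CH2:8])[O-:7].N#CC[C:2]#[CH:9]`

The group that varies sits on N5: a cyclopropyl group in one member, a phenyl group in the other. The cyclopropyl member is drawn as `C1CC1[N+:5](=[CH2:8])[O-:7].N#CC[C:2]#[CH:9]>>N#CC[C:2]1=[CH:9][CH2:8][N:5](C2CC2)[O:7]1`. Its nitrone is `C=[N+]([O-])C1CC1`, and the phenyl member starts from the nitrone `C=[N+]([O-])c1ccccc1`. The alkyne `[CH:9]#[C:2]CC#N` is the same in both: C9 bears a hydrogen and C2 bears the cyanomethyl arm.

N5 itself takes on no new partner. Its two neighbours do: two bonds form, C8-C9 and O7-C2, and a five-membered ring closes through N5, C8, C9, C2 and O7. C8-N5 drops to a single bond, and C2-C9 drops from a triple to a double bond. The varied group therefore stands one atom away from C8 and one atom away from O7.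

What should a group in that position do to the barrier? The forecaster reasoned that the phenyl ring should conjugate with the pi system of the nitrone. That conjugation would lower the energy of the reactant and would make its electrons less available to the alkyne. The forecaster assumed that donation from the nitrone into the alkyne would dominate the step. It reasoned that the phenyl group would lose part of its conjugation on the way to the transition state. A cyclopropyl group should leave the nitrone more reactive and should give up little on that way. The forecaster concluded that the effect would be electronic and that the cyclopropyl member would have the lower barrier, and it guessed the size of the gap.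

Energies are given in electronic energy at ωB97M-V/def2-TZVP//B3LYP-D3(BJ)/def2-SVP in the gas phase and a barrier is counted from the separated molecules, unless something else is named. On the direction of the effect, the blind forecast that the cyclopropyl member would have the lower barrier does not hold: the barrier in electronic energy above the separated molecules at ωB97M-V/def2-TZVP//B3LYP-D3(BJ)/def2-SVP in the gas phase for the phenyl member, 6.3 kcal/mol, is lower than that for the cyclopropyl member, 10.3 kcal/mol. The blind forecast of 2.5 kcal/mol for the gap by which the cyclopropyl member would lie below the other, both barriers taken in electronic energy above the separated molecules at ωB97M-V/def2-TZVP//B3LYP-D3(BJ)/def2-SVP in the gas phase, came out 6.5 kcal/mol too large. From one member to the other, the barrier in electronic energy above the separated molecules at ωB97M-V/def2-TZVP//B3LYP-D3(BJ)/def2-SVP in the gas phase of the cyclopropyl member lies 4.0 kcal/mol above that of the phenyl member.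

Now to the transition state of each member. In both, the reacting atoms form a ring of five atoms, and by bond order is meant the Wiberg bond order in the IAO basis, at B3LYP-D3(BJ)/def2-SVP. The transition state is early in both members. What of C8-C9 and O7-C2, the two bonds that start from the neighbours of N5? The two members are about the same in the mean share of their change in bond order that the two forming bonds have made, the share of its change in bond order that C8-C9 has made, the share of its change in bond order that O7-C2 has made and the synchronicity, all at the transition state.

Where does the step end? The cyclopropyl member ends in `N#CC[C:2]1=[CH:9][CH2:8][N:5](C2CC2)[O:7]1` and the phenyl member in `N#CC[C:2]1=[CH:9][CH2:8][N:5](c2ccccc2)[O:7]1`, with N5 a ring atom that still carries its group. For these two products, the reaction energy in electronic energy between the separate, relaxed molecules of the two sides at ωB97M-V/def2-TZVP//B3LYP-D3(BJ)/def2-SVP in the gas phase for the phenyl member, -57.1 kcal/mol, is lower than that for the cyclopropyl member, -55.4 kcal/mol. Last come the two barriers again, and the barrier in electronic energy above the separated molecules at B3LYP-D3(BJ)/def2-SVP in the gas phase for the cyclopropyl member, 5.4 kcal/mol, is higher than that for the phenyl member, 1.1 kcal/mol.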